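Bonds to make, read off `O=[C:8]=[C:4](Cl)Cl.CC(C)(c1ccoc1)[C:1]#[CH:3]>>CC(C)(c1ccoc1)[C:1]1=[CH:3][C:4](Cl)(Cl)[C:8]1=O`: C4-C3 and C8-C1. The step drawn here, read from left to right, is a [2+2] cycloaddition of a ketene with an alkyne to a cyclobutenone. No bond breaks outright in the drawing. C4-C8, double in the ketene, drops to a single bond, and C1-C3, triple in the alkyne, is a double bond in the product.

The ketene `O=[C:8]=[C:4](Cl)Cl` is dichloroketene. C8 is its central carbon, bonded to C4 and to the oxygen by double bonds, and C4 carries both chlorines. The alkyne `[CH:3]#[C:1]C(C)(C)c1ccoc1` is terminal: C3 is the end carbon and bears the hydrogen, and C1 is bonded to a carbon that carries two methyl groups and a furan ring, joined through a ring carbon that has no bond to the ring oxygen. The product `CC(C)([C:1]1=[CH:3][C:4](Cl)(Cl)[C:8]1=O)c1ccoc1` has a four-membered ring of C1, C3, C4 and C8. The orientation as drawn puts C8 on the alkyne carbon with the substituent and C4 on the alkyne carbon with the hydrogen. C4 ends with four single bonds, two of them to chlorine. The ring double bond C1-C3 has the dimethyl-bearing side chain on C1 and the hydrogen on C3, and the carbonyl oxygen is on C8.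

The structures are the gas-phase ones throughout, and a solvent model is laid on them in single-point calculations; barriers are told in electronic energy, at B3LYP-D3(BJ)/def2-SVP; a barrier is counted from the separated molecules. This step has a barrier of 8.8 kcal/mol in the gas phase and one of 7.5 kcal/mol in a conductor-like polarizable continuum model of toluene; that makes a shift of -1.3 kcal/mol. Among the steps counted for the class, 102 in all, the median of the shifts is -0.9 kcal/mol, and -1.5 kcal/mol to -0.2 kcal/mol is the span of eight in ten; this step, itself counted, lies within that span. With a further step of the class in view, the barrier in the gas phase less 0.9 kcal/mol serves as the estimate of the one in the conductor-like model of toluene, plus or minus 0.7 kcal/mol (so far does the span reach from its median); such a margin leaves the continuum model's own error aside; more than half of the median shift is margin here (0.7 kcal/mol of 0.9 kcal/mol): the direction carries to a further step, the size much less so. Taking this step as the case, 8.8 kcal/mol less 0.9 kcal/mol is 7.9 kcal/mol, and the calculation in the conductor-like model of toluene has 7.5 kcal/mol; the two lie 0.4 kcal/mol apart, inside the margin; with nothing taken off the gap would be 1.3 kcal/mol.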